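Let us start with what is drawn on the board: `CC(C)[CH2:7][S:3][S@@:9](C(C)C)=[O:2]>>CC(C)[CH:7]=[S:3].CC(C)[S:9][OH:2]`. C7 carries an isopropyl group, two hydrogens, one of them H7, and S3. S3 is bonded to S9, and S9 carries O2 and a second isopropyl group. Reading across the arrow, H7-O2 forms, while H7-C7 and S3-S9 break. C7-S3 rises to a double bond, and S9-O2 drops to a single bond. As drawn, from left to right, this step is a syn elimination of a thiosulfinate over five centres, giving a thiocarbonyl compound and a sulfenic acid. At the saddle point, the reacting atoms form a ring of five atoms.

We have that saddle point and the minima on both sides as optimised at B3LYP-D3(BJ)/def2-SVP, and every other level we look at today is a single point on those geometries. So we have two questions on the board. How high is the barrier for this step, and how far does the number differ from level to level? Energies are given in electronic energy at B3LYP-D3(BJ)/def2-SVP in the gas phase and a barrier is counted from the reactant at its lowest located minimum, unless something else is named.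

We begin with the level of the geometries, where the calculation has a barrier that comes to 18.4 kcal/mol above the reactant at its lowest located minimum, in electronic energy at B3LYP-D3(BJ)/def2-SVP in the gas phase. For the step as a whole we write down a 19.1 kcal/mol reaction energy between the separate, relaxed molecules of the two sides, in electronic energy at B3LYP-D3(BJ)/def2-SVP in the gas phase. What does the dispersion term do at this saddle point? At B3LYP-D3(BJ)/def2-SVP, in electronic energy, the D3(BJ) dispersion term raises the barrier, counted from the reactant at its lowest located minimum, by 1.5 kcal/mol.

Now we take that term away and keep the basis set, which is B3LYP/def2-SVP. Here we read a barrier that comes to 16.9 kcal/mol above the reactant at its lowest located minimum, in electronic energy at B3LYP/def2-SVP//B3LYP-D3(BJ)/def2-SVP in the gas phase. Beside it stands a 10.4 kcal/mol reaction energy between the separate, relaxed molecules of the two sides, in electronic energy at B3LYP/def2-SVP//B3LYP-D3(BJ)/def2-SVP in the gas phase.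

What about another basis set? B3LYP/6-31G(d) brings a barrier that comes to 20.1 kcal/mol above the reactant at its lowest located minimum, in electronic energy at B3LYP/6-31G(d)//B3LYP-D3(BJ)/def2-SVP in the gas phase. Its entry for the whole step is an 11.6 kcal/mol reaction energy between the separate, relaxed molecules of the two sides, in electronic energy at B3LYP/6-31G(d)//B3LYP-D3(BJ)/def2-SVP in the gas phase. With B3LYP-D3(BJ)/def2-SVP as the reference, B3LYP/6-31G(d)//B3LYP-D3(BJ)/def2-SVP gives a barrier, counted from the reactant at its lowest located minimum, that is 1.7 kcal/mol higher, in electronic energy in the gas phase.

Next we turn to another functional, with the dispersion term back in place and the basis set of the geometries, PBE0-D3(BJ)/def2-SVP. On the board goes a barrier that comes to 18.8 kcal/mol above the reactant at its lowest located minimum, in electronic energy at PBE0-D3(BJ)/def2-SVP//B3LYP-D3(BJ)/def2-SVP in the gas phase. Next to it we put a 21.7 kcal/mol reaction energy between the separate, relaxed molecules of the two sides, in electronic energy at PBE0-D3(BJ)/def2-SVP//B3LYP-D3(BJ)/def2-SVP in the gas phase. With B3LYP-D3(BJ)/def2-SVP as the reference, PBE0-D3(BJ)/def2-SVP//B3LYP-D3(BJ)/def2-SVP moves the barrier, counted from the reactant at its lowest located minimum, by no more than 0.4 kcal/mol, in electronic energy in the gas phase: the two values count as about the same.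

The final entry, ωB97M-V/def2-TZVP, has a different functional and a different basis set. For the saddle point we write a barrier that comes to 27.6 kcal/mol above the reactant at its lowest located minimum, in electronic energy at ωB97M-V/def2-TZVP//B3LYP-D3(BJ)/def2-SVP in the gas phase. For the step as a whole we write a 21.2 kcal/mol reaction energy between the separate, relaxed molecules of the two sides, in electronic energy at ωB97M-V/def2-TZVP//B3LYP-D3(BJ)/def2-SVP in the gas phase. With B3LYP-D3(BJ)/def2-SVP as the reference, ωB97M-V/def2-TZVP//B3LYP-D3(BJ)/def2-SVP gives a barrier, counted from the reactant at its lowest located minimum, that is 9.2 kcal/mol higher, in electronic energy in the gas phase.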